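What the forecaster could see was the drawn reaction, the bonds that change, the level and the medium; what it could not see was any number from the calculation. The drawing is `c1(c(C(=O)C)[c:5]([O-:9])[nH]c2c1cc(cc2)C(F)(F)F)=O.[CH3:6][Br:8]>>FC(F)(c1ccc2c(c1)c(c(C(C)=O)[c:5]([nH]2)[O:9][CH3:6])=O)F.[Br-:8]`. On the left, the substrate carries a negative charge on O9, which is bonded to C5 of the ring, and the bromomethane has C6 bonded to Br8. On the right, O9 is bonded to C6 and Br8 stands alone as bromide. The O9-C6 bond forms and the C6-Br8 bond breaks. The step is a halide displacement at carbon by an aryloxide.

The forecaster pictured one backside displacement at the methyl carbon. It reasoned that this anion would be a poor nucleophile for an oxygen anion. The forecaster thought that the charge on O9 would be spread through C5 into the two carbonyl groups and, mistakenly, on into the fused benzene ring; resonance carries that charge only as far as the carbonyl oxygens. It assumed that the trifluoromethyl group would draw off further density. The forecaster reasoned that O9 would have to pull charge back to bond to carbon, and that this reorganisation would cost energy. It judged that this anion should need a little more than a carboxylate or phenoxide type anion. The forecaster argued that a weak nucleophile and a reaction close to thermoneutral should put the transition state somewhat late. The bond to bromine should then be clearly stretched, while the bond to oxygen should stay well beyond its final length.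

Both energies and geometries were taken from OrbMol v2 (a neural network potential). Gas-phase electronic energy is meant, measured from the complex of the two partners, save where noted. How high is the climb? The step comes out with a barrier of 22.9 kcal/mol. The blind guess of 20.0 kcal/mol for the barrier turned out 2.9 kcal/mol too low. The path started from a single initial conformer.

Next comes the structure at the top of that climb. Bond orders (Wiberg) and charges were computed with GFN2-xTB. Around the methyl carbon, the computed structure has O9-C6-Br8 at 179° in the transition state. Bond by bond, the saddle point carries a C6-Br8 bond order of 0.57 at the saddle point and an O9-C6 bond order of 0.34. The link from O9 into the ring shows a C5-O9 bond order of 1.44. On charge, the substrate has given up charge at the saddle point, and the bromomethane has taken up charge at the transition state.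

Now the two lengths. On the bromine side, the bromomethane has C6-Br8 at 1.96 Å at the reactant end. The saddle point has a C6-Br8 distance of 2.42 Å at the saddle point. The guess of 2.38 Å for C6-Br8 lay 0.04 Å too short. On the oxygen side, the reference is the product, with O9-C6 measuring 1.43 Å at the path's product end. The same pair of atoms at the saddle point shows O9-C6 of length 1.96 Å in the transition structure. The guess of 1.97 Å for O9-C6 was 0.01 Å too long. The potential stands in for ωB97M-V in def2-TZVPD.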